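Which bonds change in this step, and how high is its barrier? As drawn, `C/[N+:4]([CH2-:6])=[CH:2]/C#N.C[Si](C)(C)[C:5]#[CH:9]>>C[Si](C)(C)[C:5]1=[CH:9][CH2:6][N:4](C)[C@@H:2]1C#N` has a cyano group on C2 and a trimethylsilyl group on C5. The step drawn here, read from left to right, is a 1,3-dipolar cycloaddition of an azomethine ylide to an alkyne. The azomethine ylide `C/[N+:4]([CH2-:6])=[CH:2]/C#N` has its reacting part in the chain C2, N4, C6. C2 carries one hydrogen and the cyano group and is joined to N4 by a double bond. N4 bears a methyl group and the formal positive charge. C6 is a methylene end with the formal negative charge, joined to N4 by a single bond. The alkyne `C[Si](C)(C)[C:5]#[CH:9]` has a triple bond between C5 and C9: C5 carries the trimethylsilyl group, and C9 is the terminal carbon with one hydrogen. Two bonds form, each from an end of the ylide to a carbon of the alkyne. C2-C5 is a new bond that joins the carbon bearing the cyano group to the carbon bearing the trimethylsilyl group. C6-C9 is a new bond that joins the methylene end to the terminal carbon. C5-C9 drops to a double bond, and C2-N4 drops to a single bond. No bond inside the cyano group or the trimethylsilyl group changes as drawn. The product `C[N:4]1[CH2:6][CH:9]=[C:5]([Si](C)(C)C)[C@H:2]1C#N` is new in holding a five-membered ring of four carbons and one nitrogen, and it has no formal charges. C2 in it is a stereocentre that bears the cyano group and one hydrogen, and the trimethylsilyl group stands on the ring's double bond at C5. Electronic energies in the gas phase, barriers from the complex of the two partners; both levels on geometries from B3LYP-D3(BJ)/def2-SVP. The barriers here count from the complex to which the two molecules first bind: at B3LYP-D3(BJ)/def2-SVP it lies 7.6 kcal/mol below them, and from them the barrier would read -2.2 kcal/mol, a negative number. The depth of the complex is no sharp number here: in a double-zeta basis close partners borrow each other's basis functions, and that lowers both the complex and the transition state by a few kcal/mol against the separated molecules. From B3LYP-D3(BJ)/def2-SVP to ωB97M-V/def2-TZVP this step's barrier goes from 5.4 kcal/mol to 6.7 kcal/mol: by +1.3 kcal/mol. The class's own record, 137 steps computed alike: a median move of +1.1 kcal/mol, eight of ten from 0.0 kcal/mol to +1.7 kcal/mol: this step lies inside that span. What to allow for on a next step of this class computed alike: 1.1 kcal/mol around the barrier at B3LYP-D3(BJ)/def2-SVP with the class's median added, as in eight of ten or more of these steps. For this step the sum is 6.5 kcal/mol and the barrier at ωB97M-V/def2-TZVP 6.7 kcal/mol: 0.2 kcal/mol apart, within the allowance; without the median added the miss is 1.3 kcal/mol; this step is itself among the 137 steps counted.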